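Come to the drawing with me, and read the left-hand side slowly: `C/[C:2]([CH3:9])=[C:4](\c1cccc(C#N)c1)[CH:8]=[O:6]>>C[C:2](=[CH2:9])/[C:4](c1cccc(C#N)c1)=[CH:8]\[OH:6]`. C2 carries two methyl groups, and C9 is the one on the same side of the C2-C4 double bond as C8. C4, at the other end of that double bond, bears two groups: a benzene ring with a cyano group in the meta position, and the formyl group, in which C8 is doubly bonded to O6. H9 is one of the three hydrogens on C9.

Now compare the right-hand side, and you can tick off the changes yourself. The former H9 stands on O6, which is now a hydroxyl oxygen. One bond forms, H9-O6, and one breaks, H9-C9. Between those two atoms runs the chain C9, C2, C4, C8, O6, and you can read each link as drawn: C9-C2 rises to a double bond, C2-C4 drops to a single bond, C4-C8 rises to a double bond, and C8-O6 drops to a single bond. On the right, C9 is a methylene end on C2. The ring and its cyano group look the same on both sides.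

The step drawn here, read from left to right, is a [1,5] sigmatropic shift of hydrogen from a methyl group, cis to the carbonyl group, to the oxygen of an enone or enal, giving a dienol.

You need two conventions to follow the atoms along the path. Bond orders are Wiberg bond orders in the IAO basis. The setting, unless another is named: electronic energy, B3LYP-D3(BJ)/def2-SVP, the gas phase, with a barrier measured from the minimum at the reactant end of the path.

Keep your eye on H9 and the two atoms it stands between, C9 and O6. The point at 25% of the stretch of the path in which the bonds change has an electronic energy at B3LYP-D3(BJ)/def2-SVP in the gas phase of 16.9 kcal/mol above the minimum at the reactant end of the path, with 1.56 Å for H9-O6 (bond order 0.14), 1.14 Å for H9-C9 (0.76).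

Where does the transition state lie? The transition state lies at 44% of the stretch of the path in which the bonds change. How high does it stand? The calculation gives a barrier of 25.2 kcal/mol in electronic energy above the minimum at the reactant end of the path at B3LYP-D3(BJ)/def2-SVP in the gas phase. Right beside it stands a barrier of 28.4 kcal/mol in electronic energy above the minimum at the reactant end of the path at ωB97M-V/def2-TZVP//B3LYP-D3(BJ)/def2-SVP in the gas phase. Is that transition state early, central or late? Early or late is judged here by the bond orders: on average the two forming and breaking bonds have come 53% of their way at the transition state (early under 40%, late over 60%), which makes it central; the place on the way, in per cent of the stretch, is a second measure. Along the path the bonds change in one stage.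

Now go past the transition state and look at H9 again, this time from the side of O6. The point at 94% of the stretch of the path in which the bonds change has an electronic energy at B3LYP-D3(BJ)/def2-SVP in the gas phase of 12.5 kcal/mol above the minimum at the reactant end of the path, with 0.98 Å for H9-O6 (bond order 0.76), 1.88 Å for H9-C9 (0.07). From the point at 94% of that stretch the energy has 5.0 kcal/mol yet to fall to the minimum at the product end of the path. The step as drawn carries a reaction energy that comes to 7.5 kcal/mol in electronic energy between the minima at the two ends of the path at B3LYP-D3(BJ)/def2-SVP in the gas phase.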